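`C[C:6]#[CH:1].CCC[S:3][OH:4]`

A methyl group sits on C6 of the alkyne, a single hydrogen on C1, and a propyl group on S3 of the sulfenic acid, whose S3 also carries the hydroxyl oxygen O4: `C[C:6]#[CH:1].CCC[S:3][OH:4]>>CCC[S@@:3](/[CH:1]=[CH:6]/C)=[O:4]`. As drawn, from left to right, this step is a syn addition of a sulfenic acid to an alkyne over five centres, giving the vinyl sulfoxide. Each partner brings one reacting unit: `[CH:1]#[C:6]C` the triple bond between C6 and C1, `CCC[S:3][OH:4]` the sulfur with its O4-H4 bond. Two bonds form, C1-S3 at the terminal carbon and C6-H4 at the carbon bearing the methyl group, and O4-H4 breaks. In the product, C1 bears S3 and its own hydrogen, C6 bears the methyl group and the former H4, and the two carbons are joined by a double bond. S3 now bears C1 and the propyl group, holds O4 by a bond drawn double, and is drawn as a stereocentre. Electronic energies in the gas phase, barriers from the separated molecules; both levels on geometries from B3LYP-D3(BJ)/def2-SVP. This step's barrier is 17.8 kcal/mol at M06-2X/def2-TZVP and 17.2 kcal/mol at ωB97M-V/def2-TZVP: it moves by -0.6 kcal/mol. In its class the 338 steps computed alike have a median move of -0.6 kcal/mol; eight of ten moves range from -1.1 kcal/mol to -0.3 kcal/mol: this step lies inside that span. For a next step computed alike, put the ωB97M-V/def2-TZVP barrier at the M06-2X/def2-TZVP barrier plus the class's median, allowance 0.5 kcal/mol: the sum lay that near in eight of ten or more of the steps counted. By themselves this step's two barriers differ by 0.6 kcal/mol; the median puts the sum at 17.2 kcal/mol, a distance of 0.0 kcal/mol: within the allowance. The 338 steps counted include this step.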